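`C/[N:7]=[CH:8]/[O:1][CH:5]=O>>C[N:7]([CH:8]=[O:1])[CH:5]=O`

`C/[N:7]=[CH:8]/[O:1][C:5](=O)C1CCCC1>>C[N:7]([CH:8]=[O:1])[C:5](=O)C1CCCC1`

Read from left to right, both reactions drawn here are of one class: each is a Mumm rearrangement.

The hydrogen member and the cyclopentyl member share one reacting core. In each reactant, N7 carries a methyl group and is double-bonded to C8; C8 bears one hydrogen atom and the oxygen O1; O1 is bonded to C5, a carbonyl carbon. In both members N7-C5 forms and O1-C5 breaks, while C8-O1 rises to a double bond and C8-N7 drops to a single bond. The acyl unit built on C5 thus ends on nitrogen, and O1 remains on C8 as a carbonyl oxygen. The one change between the members is the group on C5: a hydrogen atom in the hydrogen member, a cyclopentyl group in the cyclopentyl member, attached through one ring carbon. The cyclopentyl group is a saturated ring of five carbon atoms. The varied group therefore stands directly on a reacting atom, the atom at which one bond forms and another breaks. Each product is an imide, with N7 holding the methyl group and the carbonyl carbons C8 and C5. In the hydrogen member's product, C8 and C5 each bear hydrogen; in the cyclopentyl member's product, C8 bears hydrogen and C5 the cyclopentyl group.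

At 1.0 kcal/mol or less a gap counts as too close to call; each structure is the one optimised in the gas phase, and the solvent model is laid on it by a single point; the numbers compared are electronic energies at B3LYP-D3(BJ)/def2-SVP; either member's barrier starts from the reactant at its lowest located minimum. The hydrogen member comes to a barrier of 22.8 kcal/mol in the gas phase, the cyclopentyl member to one of 19.2 kcal/mol; the cyclopentyl member's is the lower by 3.6 kcal/mol. In a conductor-like polarizable continuum model of toluene one finds a barrier of 21.9 kcal/mol for the hydrogen member and of 18.9 kcal/mol for the cyclopentyl member; between the two lies a gap of 3.0 kcal/mol, the cyclopentyl member being the lower. Going from the gas phase to the conductor-like model of toluene, the barrier of the hydrogen member moves by -0.9 kcal/mol, that of the cyclopentyl member by -0.3 kcal/mol; the gap, the cyclopentyl member's barrier less the hydrogen member's, goes from -3.6 kcal/mol to -3.0 kcal/mol: a move of 0.6 kcal/mol. With 136 pairs of 109 reactions of this class counted, the same change of medium moves a barrier by 0.3 kcal/mol in the median and a pair's gap by 0.3 kcal/mol, sizes without sign; eight of ten gaps move by 0.5 kcal/mol or less; 70 of the pairs have a gap that is called in the gas phase: in the conductor-like model of toluene the order is kept in 61 of these, turned round in none and too close to call in 9; the count holds this pair too. For a further pair of this class, the gap in the conductor-like model of toluene is usually found within 0.5 kcal/mol of the gap in the gas phase; against a gap's 0.3 kcal/mol, a barrier's own median move is 0.3 kcal/mol: no more; the 0.5 kcal/mol comes from the spread of the gaps' moves and holds nothing of the error of the continuum model. With 0.6 kcal/mol, the move of this pair's gap lies beyond the 0.5 kcal/mol that eight of ten keep; the order of the two holds, with the cyclopentyl member the lower in the gas phase as in the conductor-like model of toluene.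

How often such an estimate holds was counted on some computed cases of the class; for further cases it may hold less often.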